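Question: for the step `[CH2:2]=[N+:9]=[N-:3].CC[CH:4]=[S:8]>>CC[C@H:4]1[N:3]=[N:9][CH2:2][S:8]1`, trace the path from the reactant end to the product end, and state where the transition state lies and how high the barrier is.

Answer: two bonds have to be made, C2-S8 and N3-C4. C2-S8 joins the methylene carbon of `[CH2:2]=[N+:9]=[N-:3]` to the sulfur of `CC[CH:4]=[S:8]`. N3-C4 joins the terminal nitrogen of the diazo compound to the carbon that carries the ethyl group. No atom pair bonded on the left is parted on the right, yet two drawn double bonds give way: S8-C4 drops to a single bond, and C2-N9 drops to a single bond.

In the diazo compound the chain runs C2, N9, N3, with the formal positive charge on N9 and the formal negative charge on N3. In `CC[CH:4]=[S:8]`, C4 carries a hydrogen and an ethyl group and is double-bonded to S8. Each of the two new bonds links one end of the chain to one end of the carbon-sulfur double bond, so a ring closes. The ring of `CC[C@H:4]1[N:3]=[N:9][CH2:2][S:8]1` has five atoms, in the order C4, N3, N9, C2, S8. N3 and N9 are joined there by a double bond, C2 is a methylene group between N9 and S8, and the formal charges are gone.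

The step drawn here, read from left to right, is a 1,3-dipolar cycloaddition of a diazo compound to a thiocarbonyl group.

Two conventions come in here. What follows is electronic energy at B3LYP-D3(BJ)/def2-SVP in the gas phase wherever nothing else is named, with each barrier counted from the complex of the two partners. Further, by bond order is meant the Wiberg bond order in the IAO basis. The pairs to watch are C2 with S8 and N3 with C4.

2% into the stretch of the path in which the bonds change, the electronic energy at B3LYP-D3(BJ)/def2-SVP in the gas phase stands at 1.7 kcal/mol above the complex of the two partners; C2-S8 is 2.88 Å long (bond order 0.08), N3-C4 is 2.69 Å long (0.08).

Where on the path does the transition state lie? The transition state lies at 40% of the stretch of the path in which the bonds change.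

How high does it stand above the complex? The calculation finds a barrier of 6.2 kcal/mol in electronic energy above the complex of the two partners at B3LYP-D3(BJ)/def2-SVP in the gas phase. Beside it stands a barrier of 7.4 kcal/mol in electronic energy above the complex of the two partners at ωB97M-V/def2-TZVP//B3LYP-D3(BJ)/def2-SVP in the gas phase.

How far have the two forming bonds come at that point? The two forming bonds have made 30% of their change in bond order at the transition state, on average: by that measure (under 40% early, over 60% late) it is early; where it lies on the way, in per cent of the stretch, is another measure. The path has a single stage.

Then C2 with S8 and N3 with C4 are again the pairs to read.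

75% into the stretch of the path in which the bonds change, the electronic energy at B3LYP-D3(BJ)/def2-SVP in the gas phase stands at 7.1 kcal/mol below the complex of the two partners; C2-S8 is 2.11 Å long (bond order 0.78), N3-C4 is 1.88 Å long (0.71). The point at 75% of that stretch is not the path's end: its energy stands 20.5 kcal/mol above the minimum at the product end of the path. The calculation assigns the step a -27.6 kcal/mol reaction energy in electronic energy between the minima at the two ends of the path at B3LYP-D3(BJ)/def2-SVP in the gas phase. This step's reaction energy is better taken from ωB97M-V/def2-TZVP, which on the same geometries gives -34.7 kcal/mol.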